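As drawn, in `C/[N:8]=[C:5](/[N:4]=[N+:3]=[N-:1])c1ccc(C(F)F)cc1` a methyl group stands on N8, while C5 bears an aryl group, a benzene ring with a difluoromethyl group in the para position. With labels on the reacting atoms, the step reads `C/[N:8]=[C:5](\c1ccc(C(F)F)cc1)[N:4]=[N+:3]=[N-:1]>>C[n:8]1[c:5](-c2ccc(C(F)F)cc2)[n:4][n:3][n:1]1`. The step drawn here, read from left to right, is an azide-tetrazole ring closure.

The reactant is an open chain, running N8, C5, N4, N3 and N1 in that sequence, with N8 doubly bonded to C5 and C5 singly bonded to N4. C5 has three neighbours, namely N8, N4 and the ring carbon of the aryl group, and it bears no hydrogen. N8 has two neighbours, the methyl carbon and C5. The azide group runs from N4 through N3 to N1, with double bonds drawn between N4 and N3 and between N3 and N1. Its formal charges stand on two atoms: a positive charge on N3 and a negative charge on the terminal atom N1, whose sole neighbour is N3. The two ends of the chain are N8 and N1.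

One bond forms, N8-N1, and none is drawn as breaking. C5-N4, drawn single in the reactant, gains double-bond character. N8-C5, N4-N3 and N3-N1, all drawn as double bonds in the reactant, drop in order as ring bonds of the product. The product `C[n:8]1[n:1][n:3][n:4][c:5]1-c1ccc(C(F)F)cc1` has a new five-membered ring of one carbon and four nitrogens and carries no formal charges; N8 now bears the methyl group and has C5 and N1 as ring neighbours, and C5 keeps the aryl group.

Electronic energies in the gas phase, barriers from the reactant at its lowest located minimum; both levels on geometries from B3LYP-D3(BJ)/def2-SVP. -0.5 kcal/mol: by so much this step's barrier moves from B3LYP/def2-SVP, 14.1 kcal/mol, to B3LYP-D3(BJ)/def2-SVP, 13.6 kcal/mol. Eight of ten of the 355 steps of its class computed alike show a move between -1.0 kcal/mol and -0.5 kcal/mol, with a median of -0.6 kcal/mol: this step lies at the upper edge of that span. A next step of this class computed alike: its barrier at B3LYP/def2-SVP plus the class's median, give or take 0.4 kcal/mol, is what to expect at B3LYP-D3(BJ)/def2-SVP: it held in eight of ten or more of these steps. This step's own sum, 13.5 kcal/mol, misses its barrier at B3LYP-D3(BJ)/def2-SVP by 0.1 kcal/mol: within the allowance.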